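The ring of atoms in which the bonds change has five members, and nothing can be said about it until the reaction stands in front of us: `C/[CH:4]=[S+:9]/[O-:7].O=C(C1CC1)[CH:3]=[CH2:5]>>C[C@@H:4]1[S:9][O:7][CH2:5][C@H:3]1C(=O)C1CC1`. The step drawn here, read from left to right, is a 1,3-dipolar cycloaddition of a sulfine (a thiocarbonyl oxide) to an alkene.

What can be trusted from the drawing alone? Take the left side atom by atom. In the sulfine `C/[CH:4]=[S+:9]/[O-:7]`, C4 carries a methyl group and one hydrogen and is doubly bonded to S9. S9 bears a formal positive charge, and O7, joined to S9, bears a formal negative one. In the alkene `[CH2:5]=[CH:3]C(=O)C1CC1`, C3 and C5 share the double bond: C5 is the methylene end, and C3 carries the carbonyl group, whose carbon also bears a cyclopropyl ring. The five atoms of the ring are thus C4, S9, O7, C5 and C3. In the product `C[C@@H:4]1[S:9][O:7][CH2:5][C@H:3]1C(=O)C1CC1` these atoms stand in a closed ring, with the methyl group on C4 and the carbonyl group on C3.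

The drawing also gives the bookkeeping. Two bonds form, C4-C3 and O7-C5. C4-S9 drops to a single bond, and C3-C5 drops to a single bond. S9-O7 is drawn as a single bond on both sides. The transition state in the calculation is exo, with the carbonyl group on C3 s-trans to the reacting C3-C5 double bond.

That is as far as the drawing goes, and a sceptic has to ask for the rest. Where along the path does the transition state lie? How high does it stand? Does the path pause anywhere on the way? Do the two new bonds form in one go or one after the other?

None of this can be answered until the yardsticks are named. For the energies, barriers are counted from the complex of the two partners; unless something else is named they are given in electronic energy, in the gas phase, at B3LYP-D3(BJ)/def2-SVP. For the bonds, by bond order is meant the Wiberg bond order in the IAO basis, by charge the IAO charge.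

Two distances carry the story, C4-C3 and O7-C5, and each has to be read beside its bond order. At 26% of the stretch of the path in which the bonds change the electronic energy at B3LYP-D3(BJ)/def2-SVP in the gas phase is 9.3 kcal/mol above the complex of the two partners, with C4-C3 at 2.56 Å (bond order 0.12), O7-C5 at 2.22 Å (0.20).

Where, then, is the saddle point? The transition state lies at 47% of the stretch of the path in which the bonds change, and judged by how far the bond changes have come, the transition state is early.

Its height is the next thing to ask for. The calculation gives a barrier of 12.9 kcal/mol in electronic energy above the complex of the two partners at B3LYP-D3(BJ)/def2-SVP in the gas phase. The same structure carries a barrier of 21.2 kcal/mol in electronic energy above the complex of the two partners at ωB97M-V/def2-TZVP//B3LYP-D3(BJ)/def2-SVP in the gas phase.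

Does the path pause anywhere on its way across? The path runs in one stage.

That leaves the two new bonds: do they change together or one after the other? On that count, C4-C3 reaches half of its change at 60% of the stretch of the path in which the bonds change, and O7-C5 reaches half of its change at 51% of that stretch.

One more look is needed past the saddle point, at the same two distances and the same two bond orders. At 74% of the stretch of the path in which the bonds change the electronic energy at B3LYP-D3(BJ)/def2-SVP in the gas phase is 0.4 kcal/mol above the complex of the two partners, with C4-C3 at 2.06 Å (bond order 0.66), O7-C5 at 1.65 Å (0.80). At 74% of that stretch the path is not yet at its end: the energy there lies 34.2 kcal/mol above the minimum at the product end of the path. The step has a reaction energy of -33.8 kcal/mol in electronic energy between the minima at the two ends of the path at B3LYP-D3(BJ)/def2-SVP in the gas phase. The def2-SVP basis is too small for the bonds of oxidised sulfur. With the geometries unchanged, a better level, ωB97M-V/def2-TZVP, gives this step a reaction energy of -28.8 kcal/mol.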